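Trust nothing yet but the drawing. In `c1coc([C:3](C2CC2)=[O:9])c1` the carbonyl carbon C3 bears a furan ring and a cyclopropyl group, with O9 as its carbonyl oxygen. In `C[CH2:6][OH:7]` the carbon C6 bears a methyl group, the hydroxyl oxygen O7 and H6. The step as drawn is `C[CH2:6][OH:7].c1coc([C:3](C2CC2)=[O:9])c1>>C[CH:6]=[O:7].c1coc([C@@H:3](C2CC2)[OH:9])c1`. The step drawn here, read from left to right, is an uncatalysed transfer of two hydrogens from an alcohol to a carbonyl group. H6-C3 and H7-O9 form, while H6-C6 and O7-H7 break. C3-O9 drops to a single bond and C6-O7 rises to a double bond.

What would one guess from the structures alone? The forecaster reasoned that conjugation with the furan ring and the cyclopropyl group would steady the ketone and that the alcohol would lack it. The forecaster judged the step endothermic, and it concluded that the transition state would be late. The forecaster pictured H7 sliding toward O9 at the outset, so that H7-O9 would change before O7-H7. The forecaster argued that alkoxide character on O7 would make C6 a better hydride donor. It reasoned that the motion of H6 from C6 to C3 would come next and would be the expensive part. The path should therefore run through one transition state in two stages. The forecaster reasoned that with no catalyst to polarise the carbonyl the barrier should be high.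

Now to the calculation: unless something else is named, an energy here is an electronic energy at B3LYP-D3(BJ)/def2-SVP in the gas phase and a barrier is counted from the complex of the two partners. Bond orders are Wiberg bond orders in the IAO basis.

Where do H6 and H7 stand on the way up? Once 25% of the stretch of the path in which the bonds change lies behind, the electronic energy at B3LYP-D3(BJ)/def2-SVP in the gas phase has come to 20.4 kcal/mol above the complex of the two partners; H6-C3 measures 1.69 Å (bond order 0.11), H7-O9 measures 1.46 Å (0.17), H6-C6 measures 1.12 Å (0.82), O7-H7 measures 0.99 Å (0.70).

Where does the transition state lie? The transition state is reached at 48% of the stretch of the path in which the bonds change. The blind forecast that the transition state would be late does not hold: at the transition state the four forming and breaking bonds stand, on average, at 55% of their change in bond order; under 40% counts as early and over 60% as late, so it is central; the per cent of the stretch measures something else, the place on the way.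

How high is that saddle? The calculation gives a barrier of 38.9 kcal/mol in electronic energy above the complex of the two partners at ωB97M-V/def2-TZVP//B3LYP-D3(BJ)/def2-SVP in the gas phase. Along the path itself it comes to a barrier of 35.7 kcal/mol in electronic energy above the complex of the two partners at B3LYP-D3(BJ)/def2-SVP in the gas phase. The blind forecast of 45.0 kcal/mol for the barrier in electronic energy above the complex of the two partners at B3LYP-D3(BJ)/def2-SVP in the gas phase lies 9.3 kcal/mol over the calculated value.

Do H7-O9 and H6-C3 change one after the other? Along the path H7-O9 and H6-C3 change together. The blind forecast that the path would run in two stages does not hold: along the path the bonds change in one stage.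

What of the two bonds at H7? H7-O9 has made half of its change by 45% of the stretch of the path in which the bonds change, and O7-H7 has made half of its change by 45% of that stretch. The blind forecast that H7-O9 would change before O7-H7 along the path stays open: the calculation does not settle it.

Where do H6 and H7 stand on the far side of the saddle? Once 94% of the stretch of the path in which the bonds change lies behind, the electronic energy at B3LYP-D3(BJ)/def2-SVP in the gas phase has come to 23.4 kcal/mol above the complex of the two partners; H6-C3 measures 1.11 Å (bond order 0.83), H7-O9 measures 0.98 Å (0.76), H6-C6 measures 1.78 Å (0.08), O7-H7 measures 1.66 Å (0.11). The point at 94% of that stretch is not the path's end: its energy stands 11.7 kcal/mol above the minimum at the product end of the path. The step has a reaction energy that comes to 11.7 kcal/mol in electronic energy between the minima at the two ends of the path at B3LYP-D3(BJ)/def2-SVP in the gas phase.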